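Look at the two molecules you start from, `C[N-:8][N+:4]#[C:6]C(F)(F)F` and `O=[N+]([O-])[C:9]1=[CH:5]CCC1`. In the chain molecule, N8 carries a methyl group and a formal minus charge, N4 in the middle carries a formal plus charge, and C6 at the other end carries the trifluoromethyl group. In the ring molecule, five carbons form the ring: C9 carries the nitro group, C5 carries one hydrogen, the double bond joins these two, and three methylene carbons complete the ring.

Now you have two ends on the chain, C6 and N8, and two ends on the double bond, C9 and C5. How many ways are there to pair them? Two, and these are the two paths of this lecture. One, the nitro-bearing carbon at carbon path, joins C6 to C9 and N8 to C5: `C[N-:8][N+:4]#[C:6]C(F)(F)F.O=[N+]([O-])[C:9]1=[CH:5]CCC1>>C[N:8]1[N:4]=[C:6](C(F)(F)F)[C@:9]2([N+](=O)[O-])CCC[C@H:5]12`. The other, the nitro-bearing carbon at nitrogen path, crosses the pairing and joins C6 to C5 and N8 to C9: `C[N-:8][N+:4]#[C:6]C(F)(F)F.O=[N+]([O-])[C:9]1=[CH:5]CCC1>>C[N:8]1[N:4]=[C:6](C(F)(F)F)[C@H:5]2CCC[C@@:9]12[N+](=O)[O-]`.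

What do the two have in common? In each, two bonds form, N4-C6 drops from a triple to a double bond and C9-C5 drops to a single bond. In each, a new five-membered ring closes onto the old ring, built from N8, N4, C6, C9 and C5. What differs is the place of the nitro group in the new ring. In one product its carbon is bonded to C6, and in the other its carbon is bonded to N8.

That leaves you with three open questions. What do the two transition states look like? What barrier does each path have? And how do the two new bonds share the change on each path?

Take the transition states. In each one the reacting atoms form a ring of five atoms. For what comes next, the charges are IAO charges and the bond orders are of Wiberg's kind, in the IAO basis, at B3LYP-D3(BJ)/def2-SVP. Where do the two saddle points stand on their paths? The transition state is early in both paths. Now turn to the two carbons of the old double bond, the atoms that the chain attacks. The calculation shows a charge of 0.02 e on C9 at the transition state of the nitro-bearing carbon at carbon path and a charge of -0.10 e on C5. Its rival carries a charge of 0.02 e on C9 at the transition state of the nitro-bearing carbon at nitrogen path and a charge of -0.11 e on C5.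

How high are the barriers, then? You need the convention for that: here the level is ωB97M-V/def2-TZVP//B3LYP-D3(BJ)/def2-SVP in the gas phase, energies are told in electronic energy and a barrier is measured from the separated molecules, save where something else is named. In the calculation, going from the nitro-bearing carbon at carbon path to the nitro-bearing carbon at nitrogen path lowers the barrier in electronic energy above the separated molecules at ωB97M-V/def2-TZVP//B3LYP-D3(BJ)/def2-SVP in the gas phase by 2.9 kcal/mol, from 2.5 kcal/mol to -0.4 kcal/mol. The nitro-bearing carbon at nitrogen path is favoured over the nitro-bearing carbon at carbon path, of the paths computed.

What sets the two transition states apart? Begin with the pair of forming bonds on each path. Do they keep pace with each other? The synchronicity at the transition state of the nitro-bearing carbon at carbon path, 0.93, is larger than that at the transition state of the nitro-bearing carbon at nitrogen path, 0.66. Take the pair on the path with the nitro-bearing carbon at carbon by name: at the transition state of the nitro-bearing carbon at carbon path, N8-C5 and C6-C9 are about equally far along. And what about overall progress and the charges at the chain's two ends? The two paths are about the same in the mean share of their change in bond order that the two forming bonds have made, the charge on C6 and the charge on N8, all at the transition state.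

Now go on to the far end of each path. The two products hold the same atoms, joined in the two different ways that you drew at the start. How do their energies compare? The reaction energy in electronic energy between the separate, relaxed molecules of the two sides at ωB97M-V/def2-TZVP//B3LYP-D3(BJ)/def2-SVP in the gas phase on the nitro-bearing carbon at carbon path, -74.3 kcal/mol, is higher than that on the nitro-bearing carbon at nitrogen path, -77.1 kcal/mol.

Finally, set a second pair of barriers beside the first and read the two side by side: the barrier in electronic energy above the separated molecules at B3LYP-D3(BJ)/def2-SVP in the gas phase on the nitro-bearing carbon at nitrogen path, -6.7 kcal/mol, is lower than that on the nitro-bearing carbon at carbon path, -2.9 kcal/mol.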